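I start with what is drawn. `c1ccc([C:9]#[N+:5][S-:7])cc1` is a chain of three heavy atoms: C9, N5 and S7. A phenyl group sits on C9. N5 carries the formal positive charge and S7 the formal negative charge. S7 has no other substituent. `CO[CH:6]=[CH2:3]` has a double bond, C3-C6. The methoxy group sits on C6. C3 is a plain methylene end. So one alkene carbon bears oxygen and the other bears only hydrogens.

Now the fork. C9 and S7 are the two ends of the chain, and C3 and C6 are the two ends of the alkene. Each end of the chain must bond to one end of the alkene, so there are two ways to pair them. Two bonds form on either path, and each product is a five-membered ring.

One way is the substituted carbon at sulfur path: C9-C3 forms and S7-C6 forms. I write it out as `c1ccc([C:9]#[N+:5][S-:7])cc1.CO[CH:6]=[CH2:3]>>CO[C@@H:6]1[S:7][N:5]=[C:9](c2ccccc2)[CH2:3]1`. This gives `CO[C@H]1CC(c2ccccc2)=NS1`, where the methoxy carbon is bonded to sulfur.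

The other way is the substituted carbon at carbon path: C9-C6 forms and S7-C3 forms. I write it out as `c1ccc([C:9]#[N+:5][S-:7])cc1.CO[CH:6]=[CH2:3]>>CO[C@H:6]1[C:9](c2ccccc2)=[N:5][S:7][CH2:3]1`. This gives `CO[C@@H:6]1[CH2:3][S:7][N:5]=[C:9]1c1ccccc1`, where the methoxy carbon is bonded to the phenyl-bearing carbon. On both paths C3-C6 drops to a single bond and C9-N5 drops from a triple to a double bond.

What would one expect from these structures alone? The forecaster reasoned that the methoxy group would push density onto C3. It reasoned that C9 would carry the low-lying empty orbital. The forecaster expected that the main orbital pairing would join C3 to C9 and would leave C6 to bond to S7. The forecaster expected that the substituted carbon at sulfur path would have the lower barrier. The forecaster judged that the gap would be clear but moderate, since the alkene should be only moderately polarized.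

I fix the convention now: what follows is electronic energy at ωB97M-V/def2-TZVP on geometries from B3LYP-D3(BJ)/def2-SVP in the gas phase wherever nothing else is named, with each barrier counted from the separated molecules. On the ordering of the two paths, the blind forecast that the substituted carbon at sulfur path would have the lower barrier holds: the barrier in electronic energy above the separated molecules at ωB97M-V/def2-TZVP//B3LYP-D3(BJ)/def2-SVP in the gas phase on the substituted carbon at carbon path, 13.4 kcal/mol, is higher than that on the substituted carbon at sulfur path, 9.4 kcal/mol. The blind forecast of 2.5 kcal/mol for the gap by which the substituted carbon at sulfur path would lie below the other, both barriers taken in electronic energy above the separated molecules at ωB97M-V/def2-TZVP//B3LYP-D3(BJ)/def2-SVP in the gas phase, came out 1.5 kcal/mol too small, which counts as a hit.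

I set down the gap itself. The barrier in electronic energy above the separated molecules at ωB97M-V/def2-TZVP//B3LYP-D3(BJ)/def2-SVP in the gas phase of the substituted carbon at carbon path lies 4.0 kcal/mol above that of the substituted carbon at sulfur path. The substituted carbon at sulfur path is favoured over the substituted carbon at carbon path, of the paths computed.

I compare the two paths once more. The barrier in electronic energy above the separated molecules at B3LYP-D3(BJ)/def2-SVP in the gas phase on the substituted carbon at sulfur path, 4.0 kcal/mol, is lower than that on the substituted carbon at carbon path, 8.3 kcal/mol.

Next I look at the products. The reaction energy in electronic energy between the separate, relaxed molecules of the two sides at ωB97M-V/def2-TZVP//B3LYP-D3(BJ)/def2-SVP in the gas phase on the substituted carbon at carbon path, -47.2 kcal/mol, is higher than that on the substituted carbon at sulfur path, -50.2 kcal/mol.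

Where do the two transition states differ? Charges are IAO charges and bond orders are Wiberg bond orders in the IAO basis, at B3LYP-D3(BJ)/def2-SVP. I take the pair C9-C3 and S7-C6 now: the two forming bonds have made 24% of their change in bond order on average at the transition state of the substituted carbon at sulfur path. I turn to the pair C9-C6 and S7-C3: the two forming bonds have made 32% of their change in bond order on average at the transition state of the substituted carbon at carbon path. The transition state is early in both paths.

How evenly does each pair of bonds move? The synchronicity at the transition state of the substituted carbon at carbon path, 0.95, is larger than that at the transition state of the substituted carbon at sulfur path, 0.76.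

Now I go through the atoms one at a time. I begin with the phenyl-bearing carbon. The charge on C9 at the transition state of the substituted carbon at sulfur path, 0.12 e, is more positive than that at the transition state of the substituted carbon at carbon path, 0.09 e.

Then come the two alkene carbons. One saddle point has C3 with a charge of -0.37 e at the transition state of the substituted carbon at sulfur path, along with C6 with a charge of 0.09 e. The other has C3 with a charge of -0.34 e at the transition state of the substituted carbon at carbon path, along with C6 with a charge of 0.04 e.

Sulfur is the last atom on my list. The charge on S7 at the transition state of the substituted carbon at sulfur path, -0.07 e, is more negative than that at the transition state of the substituted carbon at carbon path, 0.05 e.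

Does the charge on S7 go along with the barrier in this pair?

In this pair the lower barrier in electronic energy above the separated molecules at ωB97M-V/def2-TZVP//B3LYP-D3(BJ)/def2-SVP in the gas phase goes with the more negative charge on S7 at the transition state.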